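In `[C@H]1(c2ccc(O)cc2)Oc2c(c(O)cc(c2)O)[C@]21c1c(cc(OC[CH:1]=[CH2:2])[c:5]c1OC2=O)/C=C/c1ccc(cc1)O>>[CH2:2][C@@H:1]1[c:5]2c3OC(=O)[C@@]4(c3c(/C=C/c3ccc(cc3)O)cc2OC1)c1c(cc(cc1O)O)O[C@@H]4c1ccc(O)cc1`, the one bond to be made is C1-C5 and no bond has to break; C2-C1, a double bond in the reactant, falls to a single bond. The drawing shows a closure of a five-membered ring by an aryl radical onto an allyl group. C5 is the ring carbon that carries the unpaired electron. It stands between the ring carbon bearing the ester oxygen and the ring carbon bearing the ether oxygen of the allyl group. A methylene group joins that ether oxygen to C1, which holds one hydrogen, and C2 is the terminal methylene carbon of the double bond. The new ring of the product holds five atoms. It contains C5, C1, the methylene carbon, the ether oxygen and the ring carbon bearing that oxygen. In the product the unpaired electron sits on C2, outside that ring, and C1 is a stereocentre. The optimised reactant has C2-C1 measuring 1.32 Å at the start of the path. How far apart are C1 and C5 at the transition state, and how much of the double bond is left there? The computation yields C1-C5 measuring 2.35 Å in the transition structure and C2-C1 measuring 1.34 Å at the transition state. How high is the barrier to this ring closure? For what follows, gas-phase electronic energy is meant, counted from the minimum at the start of the path. Behind energies and structures stands OrbMol v2, a neural network potential. The computed value is a 1.6 kcal/mol barrier. What do the two bonds look like once the ring is closed, and where does the step finish in energy? The computed geometry has C1-C5 at 1.51 Å at the end of the path and C2-C1 measuring 1.48 Å at the path's product end. The step comes out with a reaction energy that comes to -35.1 kcal/mol between the two end minima. The path began from one starting conformer. The potential mimics ωB97M-V in def2-TZVPD.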